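`C/[N+:1]([O-:8])=[CH:4]/c1ccccc1Cl.C[C:9]#[C:6]C(F)(F)F`

One partner has C4 double-bonded to N1; C4 carries a hydrogen and an ortho-chlorophenyl group, while the formally positive N1 carries a methyl group and the formally negative O8. The other partner has a triple bond between C9 and C6, with a methyl group on C9 and a trifluoromethyl group on C6. Drawn out, the step is `C/[N+:1]([O-:8])=[CH:4]/c1ccccc1Cl.C[C:9]#[C:6]C(F)(F)F>>C[N:1]1[O:8][C:6](C(F)(F)F)=[C:9](C)[C@@H:4]1c1ccccc1Cl`.

The step drawn here, read from left to right, is a 1,3-dipolar cycloaddition of a nitrone to an alkyne.

Two bonds form, C4-C9 and O8-C6, and C4-N1 drops to a single bond. The product holds a five-membered ring.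

How high should the barrier be? The forecaster reasoned that the trifluoromethyl group would activate the alkyne and lower the barrier. It reasoned that the aryl group on C4 would sit near the methyl group on C9 and raise the barrier. The forecaster thought that the linear alkyne would have to bend at a further cost. The forecaster judged the barrier by balancing that activation against these costs. For the overall energy change, the forecaster reasoned that trading a pi bond of the alkyne and the carbon-nitrogen pi bond for two new sigma bonds would release energy. It expected the alkene left in the ring to add to that release.

What follows is electronic energy at ωB97M-V/def2-TZVP on geometries from B3LYP-D3(BJ)/def2-SVP in the gas phase, with each barrier counted from the separated molecules, wherever nothing else is named.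

The saddle point stands at a barrier of 12.8 kcal/mol in electronic energy above the separated molecules at ωB97M-V/def2-TZVP//B3LYP-D3(BJ)/def2-SVP in the gas phase. The blind forecast of 14.0 kcal/mol for the barrier in electronic energy above the separated molecules at ωB97M-V/def2-TZVP//B3LYP-D3(BJ)/def2-SVP in the gas phase lies 1.2 kcal/mol over the calculated value and counts as a hit.

Keeping the structures of the saddle point and of the minima on both sides as B3LYP-D3(BJ)/def2-SVP gave them, the barrier in electronic energy above the separated molecules in the gas phase is 8.5 kcal/mol at B3LYP-D3(BJ)/def2-SVP, 8.5 kcal/mol at B3LYP-D3(BJ)/6-31G(d), 14.4 kcal/mol at B3LYP-D3(BJ)/def2-TZVP, 7.3 kcal/mol at PBE0-D3(BJ)/def2-SVP and 12.8 kcal/mol at ωB97M-V/def2-TZVP.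

Each of these can also be read against the level that supplied the geometries. Changing only the basis set, going from B3LYP-D3(BJ)/def2-SVP to B3LYP-D3(BJ)/def2-TZVP//B3LYP-D3(BJ)/def2-SVP, in electronic energy in the gas phase, raises the barrier, counted from the separated molecules, by 5.9 kcal/mol. With the functional changed, going from B3LYP-D3(BJ)/def2-SVP to PBE0-D3(BJ)/def2-SVP//B3LYP-D3(BJ)/def2-SVP, in electronic energy in the gas phase, lowers the barrier, counted from the separated molecules, by 1.2 kcal/mol. A further comparison keeps the functional once more: going from B3LYP-D3(BJ)/def2-SVP to B3LYP-D3(BJ)/6-31G(d)//B3LYP-D3(BJ)/def2-SVP, in electronic energy in the gas phase, moves the barrier, counted from the separated molecules, by 0.0 kcal/mol: the two values count as about the same.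

The continuum media come last among the comparisons. The barrier, counted from the separated molecules, rises by 2.6 kcal/mol on the way from the gas phase into a conductor-like polarizable continuum model of acetonitrile, at B3LYP-D3(BJ)/def2-SVP, in electronic energy. In the second model of that solvent, the barrier, counted from the separated molecules, rises by 2.8 kcal/mol on the way from the gas phase into the SMD (solvation model based on density) continuum model of acetonitrile, at B3LYP-D3(BJ)/def2-SVP, in electronic energy. The remaining pair concerns another solvent. The barrier, counted from the separated molecules, rises by 1.5 kcal/mol on the way from the gas phase into a conductor-like polarizable continuum model of toluene, at B3LYP-D3(BJ)/def2-SVP, in electronic energy. In its second model, the barrier, counted from the separated molecules, rises by 2.5 kcal/mol on the way from the gas phase into the SMD (solvation model based on density) continuum model of toluene, at B3LYP-D3(BJ)/def2-SVP, in electronic energy.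

Now to where the step leads. The path shows a -41.3 kcal/mol reaction energy in electronic energy between the minima at the two ends of the path at ωB97M-V/def2-TZVP//B3LYP-D3(BJ)/def2-SVP in the gas phase. The geometry's own level gives a -34.6 kcal/mol reaction energy in electronic energy between the minima at the two ends of the path at B3LYP-D3(BJ)/def2-SVP in the gas phase. The calculation also yields a -47.9 kcal/mol reaction energy in electronic energy between the separate, relaxed molecules of the two sides at ωB97M-V/def2-TZVP//B3LYP-D3(BJ)/def2-SVP in the gas phase. The blind forecast of -40.0 kcal/mol for the reaction energy in electronic energy between the separate, relaxed molecules of the two sides at ωB97M-V/def2-TZVP//B3LYP-D3(BJ)/def2-SVP in the gas phase lies 7.9 kcal/mol over the calculated value.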